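`O=[C:2]([N:6]=[N+:5]=[N-:4])[CH2:9]C1CC1`

Notes on this step, starting from the drawing. C2 holds the carbonyl oxygen, the azide chain through N6, and the methylene carbon C9. The other end of the reactant `[N-:4]=[N+:5]=[N:6][C:2](=O)[CH2:9]C1CC1` is a cyclopropane, a three-membered ring, and C9 links that ring to the carbonyl carbon. On the way to the products, C9-C2 breaks, C9-N6 forms, N6-N5 breaks, and C2-N6 rises to a double bond. N4 and N5 leave as dinitrogen, and the organic product is the isocyanate `O=C=NCC1CC1`.

The forecaster reasoned that this is a Curtius rearrangement in one concerted step. It judged a primary alkyl carbon like C9 to lie in the middle of the range for migrating groups. It expected the nearby ring to trim the barrier only slightly. For the whole step, the forecaster reasoned that a triple bond and a heteroallene form while only a weak nitrogen-nitrogen bond and a carbon-carbon single bond break. That should leave the products below the reactant.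

Now the convention for everything below: the level is ωB97M-V/def2-TZVP//B3LYP-D3(BJ)/def2-SVP in the gas phase and the energies are given in electronic energy, unless something else is named; a barrier is counted from the reactant at its lowest located minimum. How high is the saddle point? The calculation places it at a barrier of 26.9 kcal/mol in electronic energy above the reactant at its lowest located minimum at ωB97M-V/def2-TZVP//B3LYP-D3(BJ)/def2-SVP in the gas phase. The blind forecast of 27.0 kcal/mol for the barrier in electronic energy above the reactant at its lowest located minimum at ωB97M-V/def2-TZVP//B3LYP-D3(BJ)/def2-SVP in the gas phase lies 0.1 kcal/mol over the calculated value and counts as a hit. For the whole step, the computed result is a -52.9 kcal/mol reaction energy in electronic energy between the separate, relaxed molecules of the two sides at ωB97M-V/def2-TZVP//B3LYP-D3(BJ)/def2-SVP in the gas phase. The blind forecast of -38.0 kcal/mol for the reaction energy in electronic energy between the separate, relaxed molecules of the two sides at ωB97M-V/def2-TZVP//B3LYP-D3(BJ)/def2-SVP in the gas phase lies 14.9 kcal/mol over the calculated value.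

Next, the same saddle point in other kinds of energy. The first entry on the ladder is a barrier of 24.2 kcal/mol in electronic energy with zero-point energy above the reactant at its lowest located minimum at ωB97M-V/def2-TZVP//B3LYP-D3(BJ)/def2-SVP in the gas phase. The next entry is a barrier of 24.6 kcal/mol in enthalpy above the reactant at its lowest located minimum at ωB97M-V/def2-TZVP//B3LYP-D3(BJ)/def2-SVP in the gas phase.

The free energy of activation is the free-energy gap between the saddle point and the reactant, the quantity that enters a rate expression. Going from electronic energy to free energy (harmonic, 1 atm) at B3LYP-D3(BJ)/def2-SVP in the gas phase lowers the barrier, counted from the reactant at its lowest located minimum, by 3.1 kcal/mol. On the final energies, that kind of count comes to a barrier of 23.9 kcal/mol in free energy (harmonic, 1 atm) above the reactant at its lowest located minimum at ωB97M-V/def2-TZVP//B3LYP-D3(BJ)/def2-SVP in the gas phase. The Grimme treatment of the low modes gives a barrier of 23.8 kcal/mol in free energy (low modes after Grimme, 1 atm) above the reactant at its lowest located minimum at ωB97M-V/def2-TZVP//B3LYP-D3(BJ)/def2-SVP in the gas phase. Switching the standard state gives a barrier of 23.9 kcal/mol in free energy (harmonic, 1 M) above the reactant at its lowest located minimum at ωB97M-V/def2-TZVP//B3LYP-D3(BJ)/def2-SVP in the gas phase. With both choices applied, the entry is a barrier of 23.8 kcal/mol in free energy (low modes after Grimme, 1 M) above the reactant at its lowest located minimum at ωB97M-V/def2-TZVP//B3LYP-D3(BJ)/def2-SVP in the gas phase.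

Last question: where does the count start? From the end of the path itself, the calculation has a barrier of 26.9 kcal/mol in electronic energy above the minimum at the reactant end of the path at ωB97M-V/def2-TZVP//B3LYP-D3(BJ)/def2-SVP in the gas phase.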